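What barrier does the step `CC(=O)[C:3]#[N+:9][O-:1].COC[C:5]#[CH:2]>>COC[c:5]1[o:1][n:9][c:3](C(C)=O)[cH:2]1` have, and how far does that barrier differ with the surroundings of the reacting pair?

Two bonds have to be made, C3-C2 and O1-C5, and no bond is broken outright. The nitrile oxide `CC(=O)[C:3]#[N+:9][O-:1]` supplies three ring atoms in a row: C3 carries the acetyl group and is triply bonded to N9, N9 bears a formal positive charge, and O1, singly bonded to N9, bears a formal negative charge. The alkyne `[CH:2]#[C:5]COC` supplies the other two: C5 carries the methoxymethyl group, C2 carries a hydrogen, and a triple bond joins them. The ends of the three-atom chain are C3 and O1, the ends of the alkyne are C2 and C5, so each end of the one meets an end of the other. The product shows which pairing is taken: C3 joins C2, and O1 joins C5. In `COC[c:5]1[cH:2][c:3](C(C)=O)[n:9][o:1]1` the ring runs O1, N9, C3, C2, C5 and back to O1, five atoms in all. The acetyl group stands on C3, next to the ring nitrogen, and the methoxymethyl group stands on C5, next to the ring oxygen, with C2 and its hydrogen between the two substituted carbons. C3-N9 and C2-C5, each drawn triple in the reactants, are ring bonds in the product, and N9-O1 is drawn single on both sides. The product as drawn carries no formal charges. All of this happens in one step across one saddle point, where the reacting atoms C3, N9, O1, C5 and C2 form a ring of five atoms.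

Each number in a solvent rests on single points at the gas-phase geometries, in electronic energy at B3LYP-D3(BJ)/def2-SVP, and is set against the gas phase; the barrier is counted from the complex of the two partners; up to 0.5 kcal/mol counts as about the same. For this step the calculation finds a barrier of 10.7 kcal/mol in the gas phase. With the conductor-like model, acetonitrile raises the barrier by 0.7 kcal/mol; toluene raises it by 0.4 kcal/mol: the second counts as about the same as in the gas phase. With SMD, acetonitrile raises the barrier by 1.0 kcal/mol; toluene raises it by 0.7 kcal/mol. The conductor-like model and SMD lie within 0.5 kcal/mol of each other in the barrier, for each solvent. By charge is meant the IAO charge.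

The labelled atoms are C3, N9 and O1 of the nitrile oxide and C5 and C2 of the alkyne, and the bonds that change at them are the new C3-C2 and O1-C5 and the existing C3-N9, N9-O1 and C2-C5. The labelled atoms bear 0.23 e less charge, whatever its sign, at the transition state than at the reactant end of the path. In every 100 steps computed alike whose labelled atoms bear over 0.10 e less charge, signs aside, at the transition state, acetonitrile in the conductor-like model lowers the barrier in 31, raises it in 33 and leaves it about the same in 36: this step belongs to the 33 with the higher barrier; in SMD acetonitrile raises this step's barrier.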